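What changes when the silyl group in this molecule passes from one oxygen to the other, and how high is the barrier for it?

Start with what sits at the reacting atoms in the reaction as drawn: `CC(C)[C:7](=[O:8])/[CH:6]=[CH:9]\[O:3][Si:4](C)(C)C>>CC(C)/[C:7]([O:8][Si:4](C)(C)C)=[CH:6]/[CH:9]=[O:3]`. As drawn, from left to right, this step is a 1,5-shift of a silyl group between the two oxygens of a silyl enol ether of a 1,3-dicarbonyl compound.

On the left, C7 is a ketone carbon: it carries the isopropyl group, a double bond to O8 and a single bond to C6. C6 and C9 each bear one hydrogen and are joined by a double bond, and as drawn C7 and O3 stand on the same side of that double bond. O3 is bonded to C9 on one side and to Si4 on the other, and Si4 bears three methyl groups. O8 carries no silicon in the reactant, and it is the atom that receives the silyl group. The chain between the two oxygens runs O8, C7, C6, C9, O3, with Si4 attached at the O3 end.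

One bond forms and one breaks: O8-Si4 forms and O3-Si4 breaks. Four further bonds along the chain change in order. C7-C6 rises to a double bond and C9-O3 rises to a double bond, while O8-C7 drops to a single bond and C6-C9 drops to a single bond. The isopropyl group and the three methyl groups on Si4 stay as they are. The product is new in two places: C7 now bears a silyl ether oxygen, and C9 is an aldehyde carbon. As drawn, O8 and C9 stand on the same side of the new double bond between C7 and C6.

Counted from the reactant at its lowest located minimum: electronic energies, gas phase, geometries from B3LYP-D3(BJ)/def2-SVP throughout. From B3LYP-D3(BJ)/def2-SVP to ωB97M-V/def2-TZVP this step's barrier goes from 10.7 kcal/mol to 10.4 kcal/mol: by -0.3 kcal/mol. Eight of ten of the 96 steps of its class computed alike show a move between -0.4 kcal/mol and +0.6 kcal/mol, with a median of +0.1 kcal/mol: this step lies inside that span. The class's median move, +0.1 kcal/mol, is small: what counts on a next step of this class computed alike is the allowance: the barrier at B3LYP-D3(BJ)/def2-SVP with the median added came within 0.5 kcal/mol of the barrier at ωB97M-V/def2-TZVP in eight of ten or more of these steps. For this step the sum is 10.8 kcal/mol and the barrier at ωB97M-V/def2-TZVP 10.4 kcal/mol: 0.4 kcal/mol apart, within the allowance; without the median added the miss is 0.3 kcal/mol; this step is itself among the 96 steps counted.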